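`O=[S:7]1(=O)[CH2:4][CH:1]=[CH:8][C@@H:9]1c1cccc(F)c1`

Twelve sulfones, one group changing on C9: as that group changes, which other computed quantity moves with the barrier to losing sulfur dioxide?

Take the 3-fluorophenyl member as the model: `O=[S:7]1(=O)[CH2:4][CH:1]=[CH:8][C@@H:9]1c1cccc(F)c1>>O=[S:7]=O.Fc1cccc(/[CH:9]=[CH:8]/[CH:1]=[CH2:4])c1`. The drawn reactant is a five-membered ring. S7, C4, C1, C8 and C9 make up that ring, and the two oxygens hang on S7 outside it. S7 is bonded to C4 and to C9, and C1 and C8 share the one double bond of the ring. C4-S7 breaks and C9-S7 breaks, and sulfur dioxide leaves as a molecule of its own. One molecule goes in, two come out. What stays behind is an open four-carbon diene: C4-C1 rises to a double bond, C8-C9 rises to a double bond, and C1-C8 drops to a single bond. All of this is the same in every member, with the same labels used even where a drawing omits them.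

Now what differs. The varied group sits directly on C9, one of the two carbons that give up their bond to S7. C4, the other one, carries hydrogens alone in all twelve. Read off the drawings, the members fall into four groups. Five have a benzene ring with one halogen straight on C9: the 3-fluorophenyl model, the 2-fluorophenyl member `O=[S:7]1(=O)[CH2:4][CH:1]=[CH:8][C@@H:9]1c1ccccc1F`, the 4-fluorophenyl member `O=[S:7]1(=O)[CH2:4][CH:1]=[CH:8][C@@H:9]1c1ccc(F)cc1`, the 4-chlorophenyl member `O=[S:7]1(=O)[CH2:4][CH:1]=[CH:8][C@H:9]1c1ccc(Cl)cc1` and the 4-bromophenyl member `O=[S:7]1(=O)[CH2:4][CH:1]=[CH:8][C@H:9]1c1ccc(Br)cc1`. Fluorine appears at three places on that ring, chlorine and bromine at the place opposite the attachment. Two have a five-membered heterocycle on C9. In the oxazol-2-yl member `O=[S:7]1(=O)[CH2:4][CH:1]=[CH:8][C@@H:9]1c1ncco1` the attached carbon lies between the ring nitrogen and the ring oxygen, and in the 3-furyl member `O=[S:7]1(=O)[CH2:4][CH:1]=[CH:8][C@@H:9]1c1ccoc1` that carbon has no heteroatom as a neighbour. Three have a saturated carbon on C9: the cyclopropyl member `O=[S:7]1(=O)[CH2:4][CH:1]=[CH:8][C@@H:9]1C1CC1`, the cyclobutyl member `O=[S:7]1(=O)[CH2:4][CH:1]=[CH:8][C@@H:9]1C1CCC1` and the benzyl member `O=[S:7]1(=O)[CH2:4][CH:1]=[CH:8][C@@H:9]1Cc1ccccc1`, where a methylene links C9 to a phenyl ring. Two put a heteroatom straight on C9: the chloro member `O=S1(=O)CC=C[C@H]1Cl` with chlorine, and the trifluoromethoxy member `O=S1(=O)CC=C[C@H]1OC(F)(F)F` with oxygen.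

Note to self on conventions, for everything below: energies are given in electronic energy at ωB97M-V/def2-TZVP//B3LYP-D3(BJ)/def2-SVP in the gas phase, unless something else is named, and a barrier is counted from the reactant at its lowest located minimum.

How high are the barriers? In the calculation, the highest barriers in electronic energy above the reactant at its lowest located minimum at ωB97M-V/def2-TZVP//B3LYP-D3(BJ)/def2-SVP in the gas phase in the series are about the same: 32.7 kcal/mol for the cyclobutyl member and 31.7 kcal/mol for the benzyl member. Setting two rings on C9 side by side, one benzene ring and one saturated, the barrier in electronic energy above the reactant at its lowest located minimum at ωB97M-V/def2-TZVP//B3LYP-D3(BJ)/def2-SVP in the gas phase for the 3-fluorophenyl member, 29.4 kcal/mol, is lower than that for the cyclopropyl member, 30.5 kcal/mol. Two halogen placements on the benzene ring make the next pair: the barrier in electronic energy above the reactant at its lowest located minimum at ωB97M-V/def2-TZVP//B3LYP-D3(BJ)/def2-SVP in the gas phase for the 4-bromophenyl member, 29.4 kcal/mol, and that for the 2-fluorophenyl member, 29.0 kcal/mol, are about the same. A heteroatom on C9 now meets a heterocycle there: the barrier in electronic energy above the reactant at its lowest located minimum at ωB97M-V/def2-TZVP//B3LYP-D3(BJ)/def2-SVP in the gas phase for the trifluoromethoxy member, 30.3 kcal/mol, is higher than that for the oxazol-2-yl member, 29.0 kcal/mol. A second pair of that mixed kind puts a halogenated benzene ring beside a heterocycle: the barrier in electronic energy above the reactant at its lowest located minimum at ωB97M-V/def2-TZVP//B3LYP-D3(BJ)/def2-SVP in the gas phase for the 4-chlorophenyl member, 29.4 kcal/mol, and that for the 3-furyl member, 28.6 kcal/mol, are about the same. Two members remain. The chlorine on C9 comes with a barrier for the chloro member of 30.3 kcal/mol in electronic energy above the reactant at its lowest located minimum at ωB97M-V/def2-TZVP//B3LYP-D3(BJ)/def2-SVP in the gas phase. The last halogenated benzene ring comes with a barrier for the 4-fluorophenyl member of 29.3 kcal/mol in electronic energy above the reactant at its lowest located minimum at ωB97M-V/def2-TZVP//B3LYP-D3(BJ)/def2-SVP in the gas phase. Across all twelve the spread is a range of 4.1 kcal/mol between the lowest and the highest value of the barrier in electronic energy above the reactant at its lowest located minimum at ωB97M-V/def2-TZVP//B3LYP-D3(BJ)/def2-SVP in the gas phase in the series.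

Next quantity: what the whole step costs, from the ring to the two separate molecules, group by group. The saturated carbons on C9 carry a reaction energy of 17.1 kcal/mol in electronic energy between the separate, relaxed molecules of the two sides at ωB97M-V/def2-TZVP//B3LYP-D3(BJ)/def2-SVP in the gas phase for the cyclobutyl member, a reaction energy of 15.8 kcal/mol in electronic energy between the separate, relaxed molecules of the two sides at ωB97M-V/def2-TZVP//B3LYP-D3(BJ)/def2-SVP in the gas phase for the cyclopropyl member and a reaction energy of 16.4 kcal/mol in electronic energy between the separate, relaxed molecules of the two sides at ωB97M-V/def2-TZVP//B3LYP-D3(BJ)/def2-SVP in the gas phase for the benzyl member. The two heteroatoms on C9 carry a reaction energy of 10.8 kcal/mol in electronic energy between the separate, relaxed molecules of the two sides at ωB97M-V/def2-TZVP//B3LYP-D3(BJ)/def2-SVP in the gas phase for the trifluoromethoxy member and a reaction energy of 11.8 kcal/mol in electronic energy between the separate, relaxed molecules of the two sides at ωB97M-V/def2-TZVP//B3LYP-D3(BJ)/def2-SVP in the gas phase for the chloro member. The heterocycles carry a reaction energy of 10.9 kcal/mol in electronic energy between the separate, relaxed molecules of the two sides at ωB97M-V/def2-TZVP//B3LYP-D3(BJ)/def2-SVP in the gas phase for the oxazol-2-yl member and a reaction energy of 12.8 kcal/mol in electronic energy between the separate, relaxed molecules of the two sides at ωB97M-V/def2-TZVP//B3LYP-D3(BJ)/def2-SVP in the gas phase for the 3-furyl member. The halogens opposite the attachment carry a reaction energy of 13.6 kcal/mol in electronic energy between the separate, relaxed molecules of the two sides at ωB97M-V/def2-TZVP//B3LYP-D3(BJ)/def2-SVP in the gas phase for the 4-bromophenyl member, a reaction energy of 13.6 kcal/mol in electronic energy between the separate, relaxed molecules of the two sides at ωB97M-V/def2-TZVP//B3LYP-D3(BJ)/def2-SVP in the gas phase for the 4-chlorophenyl member and a reaction energy of 13.8 kcal/mol in electronic energy between the separate, relaxed molecules of the two sides at ωB97M-V/def2-TZVP//B3LYP-D3(BJ)/def2-SVP in the gas phase for the 4-fluorophenyl member. The two remaining fluorines carry a reaction energy of 13.5 kcal/mol in electronic energy between the separate, relaxed molecules of the two sides at ωB97M-V/def2-TZVP//B3LYP-D3(BJ)/def2-SVP in the gas phase for the 2-fluorophenyl member and a reaction energy of 13.4 kcal/mol in electronic energy between the separate, relaxed molecules of the two sides at ωB97M-V/def2-TZVP//B3LYP-D3(BJ)/def2-SVP in the gas phase for the 3-fluorophenyl member.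

Does the reaction energy go along with the barrier here?

Among the twelve members, in twenty-six of the twenty-nine pairs that differ in both, the lower barrier in electronic energy above the reactant at its lowest located minimum at ωB97M-V/def2-TZVP//B3LYP-D3(BJ)/def2-SVP in the gas phase goes with the lower reaction energy between the separate, relaxed molecules of the two sides, in the other three with the higher; in four further pairs the barrier differs though the reaction energy does not.

Now to the saddle point itself.

Bond orders are Wiberg bond orders in the IAO basis and charges are IAO charges, at B3LYP-D3(BJ)/def2-SVP.

Where does the saddle point stand on the path? The transition state is central in all twelve members. How far have the bonds to S7 got there? In the calculation, the two breaking bonds have made 56% of their change in bond order on average at the transition state of the cyclobutyl member, and the two breaking bonds have made 54% of their change in bond order on average at the transition state of the 3-fluorophenyl member. Among the heterocycles, the two breaking bonds have made 49% of their change in bond order on average at the transition state of the oxazol-2-yl member, and the two breaking bonds have made 50% of their change in bond order on average at the transition state of the 3-furyl member. Those two heterocycles also allow a statement on the pair of bonds: C9-S7 is further along than C4-S7 at the transition state of the oxazol-2-yl member, and C9-S7 is further along than C4-S7 at the transition state of the 3-furyl member.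

What distances belong to this? The optimised structures have C9-S7 at 2.38 Å at the transition state of the cyclobutyl member, C9-S7 at 2.40 Å at the transition state of the benzyl member and C9-S7 at 2.45 Å at the transition state of the oxazol-2-yl member.

How evenly do the bonds change? The four-membered carbon ring on C9 comes with a synchronicity of 0.92 at the transition state of the cyclobutyl member. The furan ring comes with a synchronicity of 0.76 at the transition state of the 3-furyl member.

Last quantity: the charge on C9, the atom that bears the varied group, at both points of the path. With a fluorinated benzene ring in place, the computed values are C9 with a charge of -0.28 e at the reactant end of the path for the 3-fluorophenyl member and C9 with a charge of -0.16 e at the transition state of the 3-fluorophenyl member. The oxazole ring gives C9 with a charge of -0.31 e at the reactant end of the path for the oxazol-2-yl member and C9 with a charge of -0.19 e at the transition state of the oxazol-2-yl member. Oxygen on C9 gives C9 with a charge of -0.11 e at the reactant end of the path for the trifluoromethoxy member and C9 with a charge of 0.01 e at the transition state of the trifluoromethoxy member. Is there a line to draw between this charge and the barrier? Across the series the barrier in electronic energy above the reactant at its lowest located minimum at ωB97M-V/def2-TZVP//B3LYP-D3(BJ)/def2-SVP in the gas phase shows no usable straight-line relation with the charge on C9 at the reactant end of the path.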